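What happens to the bonds in the step `CCO[CH2:5][C:7][Cl:3]>>CCO/[CH:5]=[CH:7]\[Cl:3]`, and what energy change comes with it? Next to the carbene carbon C7 stands C5, a methylene carbon that carries the ethoxy group through its oxygen; C7 itself carries the chlorine atom Cl3 and no hydrogen. As drawn, from left to right, this step is a 1,2-shift of hydrogen in a singlet carbene. On the left stands one molecule, this carbene, in which C7 has two bonds to other atoms. On the right stands one molecule as well, an isomer of the first: an alkene with the ethoxy group on C5 and chlorine on C7, the two groups drawn on the same side of the double bond. The hydrogen H5 is on C5 in the reactant and on C7 in the product. H5-C7 is the new bond, and H5-C5 breaks. C5-C7 rises to a double bond. C7 goes from two neighbouring atoms to three, and C5 from four to three. Throughout this class one molecule becomes another; the level is B3LYP-D3(BJ)/def2-SVP in the gas phase, for geometries and harmonic frequencies too; both reaction energies are taken between the reactant and the product, each at its lowest located minimum, the reactant side's energy being taken off the product side's; each species counts as an ideal gas at 1 atm, 298.15 K. This step's reaction energy is -62.8 kcal/mol in electronic energy and -61.3 kcal/mol in free energy: a correction of +1.5 kcal/mol. The correction splits into +1.6 kcal/mol from zero-point energy and thermal enthalpy and -0.1 kcal/mol from the entropy term. Over 14,077 computed steps of every class in which one molecule becomes another (up to 26 non-hydrogen atoms), the median correction is 0.0 kcal/mol, four in five from -1.7 kcal/mol to +2.8 kcal/mol; where no class is known, nothing is added to the electronic reaction energy; keep a margin of 2.8 kcal/mol. +1.7 kcal/mol is the median correction of 117 counted steps of this one class; four in five of them lie from +0.3 kcal/mol to +2.8 kcal/mol; the step told here stands inside that range. To estimate the reaction energy in free energy of a further step of this class, add 1.7 kcal/mol to its electronic reaction energy and allow 1.4 kcal/mol (how far that range reaches from its median); what the margin covers is the correction's spread, not the error of a reaction energy. Here the rule by the count of molecules leaves -62.8 kcal/mol as it stands, and the calculation gives -61.3 kcal/mol: a gap of 1.5 kcal/mol, inside that rule's margin of 2.8 kcal/mol. With the class's median instead, -62.8 kcal/mol plus 1.7 kcal/mol makes -61.1 kcal/mol, 0.2 kcal/mol away from the computed -61.3 kcal/mol, inside the class's margin of 1.4 kcal/mol; the nearer estimate is the class's.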